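What has to happen to the bonds, atom by atom, when `C[C@H:7]1[CH:6]=[C:2](c2ccc(C#N)cc2)[CH2:1][C:5](=O)[O:3]1>>C/[CH:7]=[CH:6]\[C:2](c1ccc(C#N)cc1)=[CH2:1].O=[C:5]=[O:3]` runs from left to right?

Start with the bonds that have to go: C1-C5 breaks and C7-O3 breaks, and no bond forms between atoms that were apart. Four other bonds change order: C1-C2 rises to a double bond, C6-C7 rises to a double bond, O3-C5 rises to a double bond, and C2-C6 drops to a single bond.

Now read the left side slowly. It is a six-membered ring made of C1, C2, C6, C7, O3 and C5. C5 is a carbonyl carbon, and with O3 it forms the ester group of the ring. C7 bears the methyl group and one hydrogen, and it is a stereocentre. C2 and C6 share the one double bond of the ring. C2 also carries the phenyl ring with its para cyano group, and C1 is the methylene that links C2 to C5.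

Next, count electron pairs as drawn. The pair of C1-C5 is booked between C1 and C2, the second pair of C2-C6 is booked between C6 and C7, and the pair of C7-O3 is booked between O3 and C5. Three pairs cover every change, and this count is bookkeeping alone.

On the right, C5 departs with O3 and the carbonyl oxygen as carbon dioxide. C1, C2, C6 and C7 remain as a conjugated diene with a methylene end at C1. The stereocentre at C7 is gone, and the diene is drawn with the methyl group and C2 cis across C6-C7. The phenyl ring and the cyano group keep all their bonds.

So how high is the saddle point on this path?

Each number in a solvent rests on single points at the gas-phase geometries, in electronic energy at B3LYP-D3(BJ)/def2-SVP, and is set against the gas phase; the barrier is counted from the minimum at the reactant end of the path; up to 0.5 kcal/mol counts as about the same. For the path from the ring to the diene and carbon dioxide, the calculation finds a barrier of 43.1 kcal/mol in the gas phase. Acetonitrile lowers the barrier by 2.7 kcal/mol in the conductor-like model and lowers it by 2.0 kcal/mol in SMD. Toluene lowers the barrier by 1.3 kcal/mol in the conductor-like model and lowers it by 0.8 kcal/mol in SMD. In the conductor-like model the barrier comes out 1.4 kcal/mol lower in acetonitrile than in toluene. By charge is meant the IAO charge. The labelled atoms are the ring atoms C1, C2, C5, C6, C7 and O3 as drawn: C1-C5 and C7-O3 break, C1-C2, C6-C7 and O3-C5 rise to double bonds, and C2-C6 drops to a single bond. At the transition state the labelled atoms bear 0.24 e more charge, signs aside, than at the reactant end of the path. In every 100 steps computed alike whose labelled atoms bear over 0.10 e more charge, signs aside, at the transition state, acetonitrile in the conductor-like model lowers the barrier in 62, raises it in 17 and leaves it about the same in 21: this step belongs to the 62 with the lower barrier; in SMD acetonitrile lowers this step's barrier.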